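`O=C(c1cnc[c:9]([N:6]=[N+:2]=[N-:8])[n:7]1)C(F)(F)F`

Notes on this closure, for later. Start with what is drawn. C9 of a six-membered ring with two nitrogens carries the azide chain: N6 sits on the ring, then N2, then the terminal N8. N7 is the ring nitrogen beside C9. The other ring neighbour of N7 is the carbon that carries the trifluoroacetyl group. The step as drawn: `O=C(c1cnc[c:9]([N:6]=[N+:2]=[N-:8])[n:7]1)C(F)(F)F>>O=C(c1cnc[c:9]2[n:6][n:2][n:8][n:7]12)C(F)(F)F`. As drawn, from left to right, this step is an azide-tetrazole ring closure. N7-N8 forms, and that is the one bond drawn as new. The product has a new five-membered ring fused onto the six-membered one.

The forecaster reasoned that the trifluoroacetyl group would drain density from N7. It expected a lone pair less available for bonding to N8. The forecaster concluded that this should push the barrier up. For the end point, the forecaster argued that the new ring would bring some stabilisation. It reasoned that the loss of the azide's own stabilisation and the cost of building onto an electron-deficient ring would roughly cancel that gain. The forecaster concluded that the withdrawing group should tip the balance toward the open azide and leave the closure uphill.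

So, how high is the climb? One convention for everything below: unless the sentence names something else, read every energy as electronic energy at ωB97M-V/def2-TZVP on geometries from B3LYP-D3(BJ)/def2-SVP in the gas phase and every barrier as measured from the reactant at its lowest located minimum. For the closure, the calculation finds a barrier that comes to 23.3 kcal/mol above the reactant at its lowest located minimum, in electronic energy at ωB97M-V/def2-TZVP//B3LYP-D3(BJ)/def2-SVP in the gas phase. The blind forecast of 25.0 kcal/mol for the barrier in electronic energy above the reactant at its lowest located minimum at ωB97M-V/def2-TZVP//B3LYP-D3(BJ)/def2-SVP in the gas phase turned out 1.7 kcal/mol too high, which counts as a hit.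

That same saddle point can be quoted in several ways, so I go up the ladder of energy kinds. The next rung holds a barrier that comes to 22.8 kcal/mol above the reactant at its lowest located minimum, in electronic energy with zero-point energy at ωB97M-V/def2-TZVP//B3LYP-D3(BJ)/def2-SVP in the gas phase. Enthalpy brings a barrier that comes to 22.1 kcal/mol above the reactant at its lowest located minimum, in enthalpy at ωB97M-V/def2-TZVP//B3LYP-D3(BJ)/def2-SVP in the gas phase. Free energy brings a barrier that comes to 23.7 kcal/mol above the reactant at its lowest located minimum, in free energy (harmonic, 1 atm) at ωB97M-V/def2-TZVP//B3LYP-D3(BJ)/def2-SVP in the gas phase. The low-mode treatment after Grimme gives a barrier that comes to 23.4 kcal/mol above the reactant at its lowest located minimum, in free energy (low modes after Grimme, 1 atm) at ωB97M-V/def2-TZVP//B3LYP-D3(BJ)/def2-SVP in the gas phase. The standard state of a free energy for a dissolved species is the reference concentration at which each species is counted, a fixed molarity in place of a fixed gas pressure. On that footing the harmonic treatment has a barrier that comes to 23.7 kcal/mol above the reactant at its lowest located minimum, in free energy (harmonic, 1 M) at ωB97M-V/def2-TZVP//B3LYP-D3(BJ)/def2-SVP in the gas phase. The Grimme treatment has a barrier that comes to 23.4 kcal/mol above the reactant at its lowest located minimum, in free energy (low modes after Grimme, 1 M) at ωB97M-V/def2-TZVP//B3LYP-D3(BJ)/def2-SVP in the gas phase.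

Now keep the geometries and swap the method. The barrier in electronic energy above the reactant at its lowest located minimum in the gas phase, always with the saddle point and the minima on both sides as optimised at B3LYP-D3(BJ)/def2-SVP, comes to 24.4 kcal/mol at B3LYP-D3(BJ)/def2-SVP, 20.3 kcal/mol at B3LYP-D3(BJ)/6-31G(d), 23.1 kcal/mol at PBE0-D3(BJ)/def2-TZVP and 23.3 kcal/mol at ωB97M-V/def2-TZVP. Against the geometry's own level, the smaller basis gives this: from B3LYP-D3(BJ)/def2-SVP to B3LYP-D3(BJ)/6-31G(d)//B3LYP-D3(BJ)/def2-SVP the barrier, counted from the reactant at its lowest located minimum, falls by 4.1 kcal/mol; both barriers are in electronic energy in the gas phase. From B3LYP-D3(BJ)/def2-SVP to PBE0-D3(BJ)/def2-TZVP//B3LYP-D3(BJ)/def2-SVP the barrier, counted from the reactant at its lowest located minimum, falls by 1.3 kcal/mol; both barriers are in electronic energy in the gas phase.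

One last variation remains. At B3LYP-D3(BJ)/def2-SVP, in electronic energy, a conductor-like polarizable continuum model of toluene in place of the gas phase moves the barrier, counted from the reactant at its lowest located minimum, by 0.5 kcal/mol: the two values count as about the same. At B3LYP-D3(BJ)/def2-SVP, in electronic energy, the SMD (solvation model based on density) continuum model of toluene in place of the gas phase lowers the barrier, counted from the reactant at its lowest located minimum, by 1.3 kcal/mol. At B3LYP-D3(BJ)/def2-SVP, in electronic energy, a conductor-like polarizable continuum model of acetonitrile in place of the gas phase moves the barrier, counted from the reactant at its lowest located minimum, by 1.0 kcal/mol: the two values count as about the same. At B3LYP-D3(BJ)/def2-SVP, in electronic energy, the SMD (solvation model based on density) continuum model of acetonitrile in place of the gas phase lowers the barrier, counted from the reactant at its lowest located minimum, by 2.2 kcal/mol.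

Last, where the step leads. The path ends with a reaction energy of 4.2 kcal/mol between the minima at the two ends of the path, in electronic energy at ωB97M-V/def2-TZVP//B3LYP-D3(BJ)/def2-SVP in the gas phase. The geometry's own level has a reaction energy of 9.3 kcal/mol between the minima at the two ends of the path, in electronic energy at B3LYP-D3(BJ)/def2-SVP in the gas phase. The two species give a reaction energy of 4.2 kcal/mol between the reactant and the product, each at its lowest located minimum, in electronic energy at ωB97M-V/def2-TZVP//B3LYP-D3(BJ)/def2-SVP in the gas phase. On the end point: the blind forecast of 3.0 kcal/mol for the reaction energy in electronic energy between the reactant and the product, each at its lowest located minimum at ωB97M-V/def2-TZVP//B3LYP-D3(BJ)/def2-SVP in the gas phase turned out 1.2 kcal/mol too low, which counts as a hit.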